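Read as drawn, `C[CH2:1][OH:4].Fc1ccc([C:7](C2CC2)=[O:5])cc1>>C[CH:1]=[O:4].Fc1ccc([C@@H:7](C2CC2)[OH:5])cc1` places a methyl group, a further hydrogen, the hydroxyl oxygen O4 and the hydrogen H1 on C1, with H4 on O4. The carbonyl carbon C7 carries a three-membered cyclopropyl ring and a benzene ring with fluorine at the opposite ring position, and it is double-bonded to O5. Two bonds must form, H1-C7 and H4-O5, and two must break, H1-C1 and O4-H4. C1-O4 rises to a double bond, and C7-O5 drops to a single bond. On the right-hand side, C7 bears four different groups: the former H1, O5, the cyclopropyl ring and the fluorinated benzene ring. The step drawn here, read from left to right, is an uncatalysed transfer of two hydrogens from an alcohol to a carbonyl group.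

The saddle point and the minima on both sides were optimised at B3LYP-D3(BJ)/def2-SVP, and each other level is a single point on those geometries. Which way does the barrier of this one saddle point shift at each of those levels, and by how many kilocalories? What barrier does each level then give? Here the level is B3LYP-D3(BJ)/def2-SVP in the gas phase, energies are told in electronic energy and a barrier is measured from the separated molecules, save where something else is named.

The shifts come first. The opening single point keeps the basis set of the reference level.
With B3LYP-D3(BJ)/def2-SVP as the reference, B3LYP/def2-SVP//B3LYP-D3(BJ)/def2-SVP gives a barrier, counted from the separated molecules, that is 7.0 kcal/mol higher, in electronic energy in the gas phase. The next single point differs in both functional and basis set. With B3LYP-D3(BJ)/def2-SVP as the reference, M06-2X/6-311+G(d,p)//B3LYP-D3(BJ)/def2-SVP gives a barrier, counted from the separated molecules, that is 7.3 kcal/mol higher, in electronic energy in the gas phase. The last one keeps that functional and changes the basis set once again. With B3LYP-D3(BJ)/def2-SVP as the reference, M06-2X/def2-TZVP//B3LYP-D3(BJ)/def2-SVP gives a barrier, counted from the separated molecules, that is 7.5 kcal/mol higher, in electronic energy in the gas phase.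

Now the barriers themselves, in that order of levels. The reference level assigns the step a barrier that comes to 22.4 kcal/mol in electronic energy above the separated molecules at B3LYP-D3(BJ)/def2-SVP in the gas phase. The opening single point yields a barrier that comes to 29.4 kcal/mol in electronic energy above the separated molecules at B3LYP/def2-SVP//B3LYP-D3(BJ)/def2-SVP in the gas phase. The next single point yields a barrier that comes to 29.7 kcal/mol in electronic energy above the separated molecules at M06-2X/6-311+G(d,p)//B3LYP-D3(BJ)/def2-SVP in the gas phase. The last one yields a barrier that comes to 29.9 kcal/mol in electronic energy above the separated molecules at M06-2X/def2-TZVP//B3LYP-D3(BJ)/def2-SVP in the gas phase.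

The two sides of the drawn step can be set against each other in the same way, again in that order of levels. The reference level assigns the step a reaction energy of 8.4 kcal/mol in electronic energy between the separate, relaxed molecules of the two sides at B3LYP-D3(BJ)/def2-SVP in the gas phase. The opening single point returns a reaction energy of 9.4 kcal/mol in electronic energy between the separate, relaxed molecules of the two sides at B3LYP/def2-SVP//B3LYP-D3(BJ)/def2-SVP in the gas phase. The next single point returns a reaction energy of 7.1 kcal/mol in electronic energy between the separate, relaxed molecules of the two sides at M06-2X/6-311+G(d,p)//B3LYP-D3(BJ)/def2-SVP in the gas phase. The last one returns a reaction energy of 7.4 kcal/mol in electronic energy between the separate, relaxed molecules of the two sides at M06-2X/def2-TZVP//B3LYP-D3(BJ)/def2-SVP in the gas phase.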